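Two bonds have to be made in `CC[C:4](C(=O)OC)=[N+:5]=[N-:1].c1coc([C:9]#[CH:2])n1>>CC[C@:4]1(C(=O)OC)[N:5]=[N:1][C:9](c2ncco2)=[CH:2]1`: C4-C2 and N1-C9. Nothing has to be broken outright, as drawn.

Read the left side atom by atom. C4 is the diazo carbon; it carries an ethyl group and a methyl ester, and it is double-bonded to N5, the middle nitrogen, which carries the formal positive charge. N1 is the end nitrogen, with the formal negative charge. On the alkyne, C2 is the terminal carbon with its hydrogen, and C9 is the inner carbon, which carries the oxazole ring. So C4, with both of its groups, gets joined to the terminal carbon C2, and the end nitrogen N1 gets joined to C9, the carbon that holds the oxazole.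

The product `CC[C@@:4]1(C(=O)OC)[CH:2]=[C:9](c2ncco2)[N:1]=[N:5]1` holds a new five-membered ring. Its members are C4, N5, N1, C9 and C2. In that ring C4-N5 drops to a single bond, and C2-C9, drawn triple on the left, is drawn double. C4 now holds four single bonds, to the ethyl group, the ester, N5 and C2.

As drawn, from left to right, this step is a 1,3-dipolar cycloaddition of a diazo compound to an alkyne.

The questions for a chemist planning this reaction come along the path, from the reactant end to the product end. For the numbers, unless the sentence names something else, read every energy as electronic energy at B3LYP-D3(BJ)/def2-SVP in the gas phase and every barrier as measured from the complex of the two partners. Also, by bond order is meant the Wiberg bond order in the IAO basis.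

Look at the pairs joined by C4-C2 and N1-C9: once 26% of the stretch of the path in which the bonds change lies behind, the electronic energy at B3LYP-D3(BJ)/def2-SVP in the gas phase has come to 20.9 kcal/mol above the complex of the two partners; C4-C2 measures 2.22 Å (bond order 0.26), N1-C9 measures 2.43 Å (0.17).

Where does the transition state lie? The transition state lies at 32% of the stretch of the path in which the bonds change. How far have the bonds come there? Judged by how far the bond changes have come at the transition state, 28% on average (under 40% early, over 60% late), the transition state is early; the per cent of the stretch says where it lies on the way, which is another measure.

How high is that point for anyone planning the reaction? The calculation puts the top at a barrier of 21.4 kcal/mol above the complex of the two partners, in electronic energy at B3LYP-D3(BJ)/def2-SVP in the gas phase. Beside it stands a barrier of 21.8 kcal/mol above the complex of the two partners, in electronic energy at ωB97M-V/def2-TZVP//B3LYP-D3(BJ)/def2-SVP in the gas phase.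

Do C4-C2 and N1-C9 change together or one after the other? Along the path C4-C2 changes before N1-C9. In numbers, C4-C2 is half changed at 41% of the stretch of the path in which the bonds change, and N1-C9 is half changed at 58% of that stretch. The path has a single stage.

Now look again at C4-C2 and N1-C9: once 98% of the stretch of the path in which the bonds change lies behind, the electronic energy at B3LYP-D3(BJ)/def2-SVP in the gas phase has come to 25.8 kcal/mol below the complex of the two partners; C4-C2 measures 1.53 Å (bond order 0.98), N1-C9 measures 1.55 Å (0.97). At 98% of that stretch the path is not yet at its end: the energy there lies 12.4 kcal/mol above the minimum at the product end of the path. The step has a -38.2 kcal/mol reaction energy between the minima at the two ends of the path, in electronic energy at B3LYP-D3(BJ)/def2-SVP in the gas phase.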